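How high a barrier stands between an aryl radical and the allyl group held on the oxygen next to it?

The step as drawn is `c1(/C=N/N=C2\C(=O)Nc3ccccc32)cc(C)c[c:7]c1OC[CH:3]=[CH2:5]>>c12c(/C=N/N=C3/c4c(cccc4)NC3=O)cc(C)c[c:7]2[C@@H:3](CO1)[CH2:5]`. What happens here is a closure of a five-membered ring by an aryl radical on an allyl group.

Which bonds change? Reading the two structures side by side, one new bond forms: C3-C7 closes the ring. The double bond C5-C3 turns into a single bond. No bond breaks in the drawing.

What sits on the reacting atoms? C7 is a ring carbon with no hydrogen, and in the reactant it carries the unpaired electron. One of its ring neighbours bears the oxygen of the allyl group, and the next carbon around that ring bears the side chain with its two azine nitrogens. C3 bears one hydrogen and the methylene group bonded to that oxygen. C5 is the terminal methylene group, and in the product it carries the unpaired electron.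

How close do C3 and C7 stand at the transition state? The calculation shows a C3-C7 distance of 2.31 Å at the saddle and C3-C7 at 1.52 Å at the path's end.

What of the double bond on the allyl group? Its length appears as C5-C3 at 1.32 Å at the path's start, C5-C3 at 1.34 Å at the transition state and C5-C3 at 1.48 Å at the product end of the path.

Now the energies. In this text, gas-phase electronic energy is meant, counted from the minimum at the start of the path. Structures and energies were obtained with OrbMol v2 (a neural network potential).

How high, then, is the climb to this transition state? The calculation shows a barrier that comes to 2.9 kcal/mol. A single initial conformer stands behind the barrier.

And where does the step finish? The ring closure comes with a -33.7 kcal/mol reaction energy between the path's two minima. The potential imitates ωB97M-V in def2-TZVPD.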